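`COC(=O)c1ccc([CH2:8][C:9]Cl)cc1`

Look at the two carbons that react. C8 sits on a benzene ring, with the ester group at the opposite ring position, and it carries two hydrogens, one of them H8. C9 is bonded to C8 and to chlorine, and it has no hydrogen at all. Here is the reaction as drawn: `COC(=O)c1ccc([CH2:8][C:9]Cl)cc1>>COC(=O)c1ccc(/[CH:8]=[CH:9]/Cl)cc1`. As drawn, from left to right, this step is a 1,2-shift of hydrogen in a singlet carbene. What has to change? H8-C9 forms and H8-C8 breaks in the same step. C8-C9 rises to a double bond.

So how high is the barrier? And when you quote it, which number do you mean? What does each kind of energy do to it, and where do you start counting?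

Begin with the convention: energies are given in electronic energy at ωB97M-V/def2-TZVP//B3LYP-D3(BJ)/def2-SVP in the gas phase, unless something else is named, and a barrier is counted from the reactant at its lowest located minimum. On that footing, the calculation finds an 8.6 kcal/mol barrier in electronic energy above the reactant at its lowest located minimum at ωB97M-V/def2-TZVP//B3LYP-D3(BJ)/def2-SVP in the gas phase.

Now walk through the kinds of energy. Add the zero-point energy and you reach a 6.7 kcal/mol barrier in electronic energy with zero-point energy above the reactant at its lowest located minimum at ωB97M-V/def2-TZVP//B3LYP-D3(BJ)/def2-SVP in the gas phase. What comes next? The enthalpy of activation is the heat taken up at constant pressure in going from the reactant to the saddle point. For this step, the computed value is a 6.5 kcal/mol barrier in enthalpy above the reactant at its lowest located minimum at ωB97M-V/def2-TZVP//B3LYP-D3(BJ)/def2-SVP in the gas phase.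

Free energy is the next stop, and the harmonic treatment brings a 7.7 kcal/mol barrier in free energy (harmonic, 1 atm) above the reactant at its lowest located minimum at ωB97M-V/def2-TZVP//B3LYP-D3(BJ)/def2-SVP in the gas phase. Treat the low modes after Grimme and you arrive at a 7.1 kcal/mol barrier in free energy (low modes after Grimme, 1 atm) above the reactant at its lowest located minimum at ωB97M-V/def2-TZVP//B3LYP-D3(BJ)/def2-SVP in the gas phase. Going from electronic energy to free energy (low modes after Grimme, 1 atm) at B3LYP-D3(BJ)/def2-SVP in the gas phase lowers the barrier, counted from the reactant at its lowest located minimum, by 1.5 kcal/mol. What about the standard state? The harmonic treatment now has a 7.7 kcal/mol barrier in free energy (harmonic, 1 M) above the reactant at its lowest located minimum at ωB97M-V/def2-TZVP//B3LYP-D3(BJ)/def2-SVP in the gas phase. With the Grimme treatment, you get a 7.1 kcal/mol barrier in free energy (low modes after Grimme, 1 M) above the reactant at its lowest located minimum at ωB97M-V/def2-TZVP//B3LYP-D3(BJ)/def2-SVP in the gas phase.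

Then the starting point. One molecule stands on each side of the arrow, so you have no partners to separate. Where else can you begin the count? The path has a minimum at its reactant end, and from there the calculation gives an 8.7 kcal/mol barrier in electronic energy above the minimum at the reactant end of the path at ωB97M-V/def2-TZVP//B3LYP-D3(BJ)/def2-SVP in the gas phase.

Where does the step lead? The path has a reaction energy of -65.1 kcal/mol in electronic energy between the minima at the two ends of the path at B3LYP-D3(BJ)/def2-SVP in the gas phase. The step shows a reaction energy of -60.0 kcal/mol in electronic energy between the minima at the two ends of the path at ωB97M-V/def2-TZVP//B3LYP-D3(BJ)/def2-SVP in the gas phase.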